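`COC[SiH2:9][N:1](C)[C:5](C)=[O:8]`

In this step Si9-O8 has to form and Si9-N1 has to break, in the reaction `COC[SiH2:9][N:1](C)[C:5](C)=[O:8]>>COC[SiH2:9][O:8]/[C:5](C)=[N:1]/C`. The step drawn here, read from left to right, is a 1,3-shift of a silyl group from nitrogen to oxygen. Reading the left-hand structure atom by atom places the labels. Si9 carries two hydrogens and a methoxymethyl group, and its fourth bond goes to N1. Besides Si9, N1 holds a methyl group and C5. C5 carries a second methyl group and is doubly bonded to O8, which has no other partner on the left. On the right, the same atoms are connected differently. Si9 keeps its two hydrogens and its methoxymethyl group, and its fourth bond now goes to O8. O8 thus links Si9 and C5, while N1 and C5 each keep their methyl group. The drawing also moves the double bond: N1-C5 rises to a double bond and C5-O8 drops to a single bond. N1 and O8 are both bonded to C5, so the silyl group travels between two neighbours of the same carbon.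

The drawing settles the connectivity at both ends of the path; it gives no energy and no place for the transition state. Energies and bond orders have to come from the calculation. Throughout, what follows is electronic energy at B3LYP-D3(BJ)/def2-SVP in the gas phase, with each barrier counted from the minimum at the reactant end of the path, wherever nothing else is named, and by bond order is meant the Wiberg bond order in the IAO basis. The path runs in one stage. The atoms to watch along the way are Si9, O8 and N1, and the bonds to read are Si9-O8 and Si9-N1. At 26% of the stretch of the path in which the bonds change, the electronic energy at B3LYP-D3(BJ)/def2-SVP in the gas phase is 9.1 kcal/mol above the minimum at the reactant end of the path, with Si9-O8 at 2.16 Å (bond order 0.25), Si9-N1 at 1.88 Å (0.66).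

Where does the transition state lie? The transition state comes at 46% of the stretch of the path in which the bonds change. How high does it stand? The calculation finds a barrier of 11.8 kcal/mol above the minimum at the reactant end of the path, in electronic energy at B3LYP-D3(BJ)/def2-SVP in the gas phase. Beside it stands a barrier of 9.4 kcal/mol above the minimum at the reactant end of the path, in electronic energy at ωB97M-V/def2-TZVP//B3LYP-D3(BJ)/def2-SVP in the gas phase. Is this transition state early, central or late by bond order? At the transition state the two forming and breaking bonds stand, on average, at 48% of their change in bond order; under 40% counts as early and over 60% as late, so it is central; the per cent of the stretch measures something else, the place on the way.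

On the descent the same atoms, Si9, O8 and N1, are the ones to look at. At 74% of the stretch of the path in which the bonds change, the electronic energy at B3LYP-D3(BJ)/def2-SVP in the gas phase is 8.6 kcal/mol above the minimum at the reactant end of the path, with Si9-O8 at 1.80 Å (bond order 0.62), Si9-N1 at 2.25 Å (0.26). The point at 74% of that stretch is not the path's end: its energy stands 5.6 kcal/mol above the minimum at the product end of the path. The step has a 3.0 kcal/mol reaction energy between the minima at the two ends of the path, in electronic energy at B3LYP-D3(BJ)/def2-SVP in the gas phase.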